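How high is the barrier of the step `CSC1=N[C@H](c2cccc([N+](=O)[O-])c2[S@@:5]([CH2:9][CH:3]=[CH2:7])=[O:1])C2=C(O)OCC2=N1>>c1ccc(c([S:5][O:1][CH2:7][CH:3]=[CH2:9])c1[N+](=O)[O-])[C@@H]1C2=C(O)OCC2=NC(=N1)SC`, and how long are C7-O1 and C9-S5 at its transition state?

Seeing these structures the forecaster thought of one concerted shift. This is a [2,3]-sigmatropic shift of an allyl sulfoxide.

In the reactant, S5 bears O1, the benzene ring and the allyl chain through C9, and C3 and C7 are joined by the double bond. In the product, O1 stands between S5 and C7, and C3 and C9 are joined by the double bond. C9-S5 breaks and C7-O1 forms. C3-C9 becomes double, C7-C3 turns into a single bond, and S5-O1 drops to a single bond. On the benzene ring, the carbon bearing sulfur has a nitro group on one neighbour and a six-membered nitrogen ring on the other, and neither group carries a changing bond.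

For the barrier the forecaster reasoned that the sulfur-carbon bond of an allyl sulfoxide should be weak. It expected the allyl fragment to stay conjugated throughout, and it judged that this should ease the barrier too. It argued that the nitro group should make the sulfur fragment a better leaving partner. It expected that group to stabilise electron density building on sulfur. It also thought that a close contact with a nitro oxygen should stabilise the divalent sulfur. It reasoned that sulfur losing a substituent should ease the pressure around the sulfoxide. The forecaster concluded that these effects should lower the barrier further. For the geometry the forecaster assumed that a long bond to sulfur should be strongly loosened at the saddle point. It judged that C7-O1 should be clearly engaged there but short of a formed bond.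

Now the calculation. The source of both geometries and energies is OrbMol v2 (a neural network potential). Barriers start from the minimum on the reactant side, as gas-phase electronic energy, if nothing else is said.

The energy balance of the step is a reaction energy that comes to -5.6 kcal/mol between the path's two minima. The step has a 21.9 kcal/mol barrier, and the blind forecast of 18.0 kcal/mol for the barrier lies 3.9 kcal/mol under the calculated value. One starting conformer stands behind the barrier.

Next comes the structure of the saddle point. The Wiberg bond orders stem from GFN2-xTB. The two bonds of the question appear as C7-O1 with a bond order of 0.33 at the transition state and C9-S5 with a bond order of 0.37. Beside them stand S5-O1 with a bond order of 1.60, C3-C9 with a bond order of 1.49 and C7-C3 with a bond order of 1.46.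

That leaves the lengths. The reactant shows a C9-S5 separation of 1.85 Å at the path's start. Next comes C9-S5 at 2.43 Å at the saddle, and the forecast of 2.35 Å for C9-S5 is 0.08 Å shorter than the calculated value. On the side of the new bond, the product has a C7-O1 distance of 1.44 Å in the path's last minimum. Then comes C7-O1 at 2.02 Å at the transition state, and the forecast of 2.10 Å for C7-O1 is 0.08 Å longer than the calculated value. The potential imitates ωB97M-V with def2-TZVPD. To agree with DFT on similar steps, the energy of the saddle point was lowered by three tenths of a kcal/mol. The sign of the gas-phase reaction energy is no guide to solution, where an allylic sulfoxide is as a rule favoured over its sulfenate, though less so with an electron-poor ring on sulfur.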